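Look at what hangs on the reacting atoms in `C/[CH:4]=[CH:9]/[CH:8]=[CH:2]/Cl.c1coc(C[CH:6]=[O:7])c1>>C[C@H:4]1[CH:9]=[CH:8][C@@H:2](Cl)[O:7][C@H:6]1Cc1ccco1`. C2 carries the chlorine at one end of the diene, and C4 carries the methyl group at the other end. C6 is the aldehyde carbon, double-bonded to O7, and a methylene group links C6 to the furan ring. C4-C6 forms and C2-O7 forms. C6-O7 drops to a single bond, C4-C9 drops to a single bond, C8-C2 drops to a single bond, and C9-C8 rises to a double bond. The product ring has six members, one of them oxygen.

As drawn, from left to right, this step is a hetero-Diels-Alder reaction of a diene with a heterodienophile.

The forecaster reasoned that an aldehyde with no activating group would be a poor partner for a plain diene. It reasoned that no acid was present to help the carbonyl. The forecaster judged the diene to be neither strongly nucleophilic nor strongly electrophilic. The forecaster reasoned from these points to a figure for the barrier. The forecaster reasoned that the step would give up a strong carbonyl pi bond for new sigma bonds. It expected aldehyde cycloadditions to release less energy than all-carbon ones. It expected the step to run downhill all the same.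

For what follows, unless the sentence names something else, read every energy as electronic energy at ωB97M-V/def2-TZVP on geometries from B3LYP-D3(BJ)/def2-SVP in the gas phase and every barrier as measured from the separated molecules. The calculation puts the saddle point at a barrier of 24.6 kcal/mol at ωB97M-V/def2-TZVP//B3LYP-D3(BJ)/def2-SVP in the gas phase, in electronic energy, above the separated molecules. The blind forecast of 28.0 kcal/mol for the barrier in electronic energy above the separated molecules at ωB97M-V/def2-TZVP//B3LYP-D3(BJ)/def2-SVP in the gas phase proved 3.4 kcal/mol too high.

A synthetic chemist works with more than bare electronic energy, so the next question is what each added term does. Zero-point energy is the vibrational energy that a molecule keeps even at absolute zero. With that term included, the count comes to a barrier of 26.7 kcal/mol at ωB97M-V/def2-TZVP//B3LYP-D3(BJ)/def2-SVP in the gas phase, in electronic energy with zero-point energy, above the separated molecules. Enthalpy brings a barrier of 25.8 kcal/mol at ωB97M-V/def2-TZVP//B3LYP-D3(BJ)/def2-SVP in the gas phase, in enthalpy, above the separated molecules. Free energy comes in next, with a barrier of 39.5 kcal/mol at ωB97M-V/def2-TZVP//B3LYP-D3(BJ)/def2-SVP in the gas phase, in free energy (harmonic, 1 atm), above the separated molecules. Treating the low modes after Grimme gives a barrier of 40.7 kcal/mol at ωB97M-V/def2-TZVP//B3LYP-D3(BJ)/def2-SVP in the gas phase, in free energy (low modes after Grimme, 1 atm), above the separated molecules. Moving the standard state gives a barrier of 37.6 kcal/mol at ωB97M-V/def2-TZVP//B3LYP-D3(BJ)/def2-SVP in the gas phase, in free energy (harmonic, 1 M), above the separated molecules. With both changes in place, the figure is a barrier of 38.8 kcal/mol at ωB97M-V/def2-TZVP//B3LYP-D3(BJ)/def2-SVP in the gas phase, in free energy (low modes after Grimme, 1 M), above the separated molecules.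

So far every count has started from the separated molecules. The count can also start from the complex that the two partners form. That zero gives a barrier of 27.3 kcal/mol at ωB97M-V/def2-TZVP//B3LYP-D3(BJ)/def2-SVP in the gas phase, in electronic energy, above the complex of the two partners. The free-energy count from the same complex stands at a barrier of 32.7 kcal/mol at ωB97M-V/def2-TZVP//B3LYP-D3(BJ)/def2-SVP in the gas phase, in free energy (harmonic, 1 M), above the complex of the two partners.

That leaves the question of where the step leads. The path ends at a reaction energy of -25.2 kcal/mol at B3LYP-D3(BJ)/def2-SVP in the gas phase, in electronic energy, between the minima at the two ends of the path. The step delivers a reaction energy of -26.0 kcal/mol at ωB97M-V/def2-TZVP//B3LYP-D3(BJ)/def2-SVP in the gas phase, in electronic energy, between the minima at the two ends of the path. The relaxed molecules give a reaction energy of -28.6 kcal/mol at ωB97M-V/def2-TZVP//B3LYP-D3(BJ)/def2-SVP in the gas phase, in electronic energy, between the separate, relaxed molecules of the two sides. The blind forecast of -16.0 kcal/mol for the reaction energy in electronic energy between the separate, relaxed molecules of the two sides at ωB97M-V/def2-TZVP//B3LYP-D3(BJ)/def2-SVP in the gas phase proved 12.6 kcal/mol too high.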